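Which bonds have to be made and broken in `C[C@H:3]1[CH:9]=[C:4](c2c(F)c(F)c(F)c(F)c2F)[O:6]1>>C/[CH:3]=[CH:9]/[C:4](c1c(F)c(F)c(F)c(F)c1F)=[O:6]`, read from left to right, and what becomes of O6-C3, O6-C4, C9-C3 and C4-C9?

As drawn, from left to right, this step is a four-electron ring opening of a 2H-oxete.

O6-C3 breaks. No new bond joins two atoms that stand apart on the left: what is new on the product side is a second bond between atoms already joined. C9-C3 rises to a double bond. O6-C4 rises to a double bond, and that oxygen ends up bonded to C4 alone. C4-C9 drops to a single bond.

The molecule on the left is a four-membered ring of one oxygen and three carbons, with one carbon-carbon double bond inside the ring. The molecule on the right is an open-chain unsaturated aryl ketone, an isomer of the ring.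

C3 carries a methyl group and a hydrogen; on the left it is a stereocentre, drawn with one configuration, and on the right it is an alkene carbon and no stereocentre. C9 carries a hydrogen. C4 carries a pentafluorophenyl ring, with five fluorines on its six carbons. The new double bond C9-C3 is drawn trans: the methyl group on C3 and the atom C4 on C9 stand on opposite sides of it.

Energies, geometries and harmonic frequencies alike come from B3LYP-D3(BJ)/def2-SVP, gas phase; the class is one in which one molecule becomes another; for both reaction energies the reactant side's energy is taken off the product side's: a difference between the reactant and the product, each at its lowest located minimum. A correction of -0.5 kcal/mol leads from this step's reaction energy of -24.8 kcal/mol in electronic energy to -25.3 kcal/mol with zero-point energy. Every vibration keeps some energy even at absolute zero, its zero-point energy; the number of molecules stays the same, so no free motion is traded for vibration: the correction comes from vibrations that have grown stiffer or softer. Across all classes, over 14,077 computed steps in which one molecule becomes another (none larger than 26 non-hydrogen atoms), the corrections have their median at 0.0 kcal/mol; -0.9 kcal/mol to +1.8 kcal/mol holds four in five; for a step whose class is not counted, that gives: the electronic reaction energy as it stands, margin 1.8 kcal/mol. Among 319 counted steps of this class the median correction is -0.5 kcal/mol; -0.9 kcal/mol to -0.2 kcal/mol holds four in five; this step's own correction lies inside that range. With the class known, take 0.5 kcal/mol off a further step's electronic reaction energy to get the one with zero-point energy, with a margin of 0.4 kcal/mol (how far that range reaches from its median); the two margins come from how far the corrections scatter; the error of the level itself is in neither. Worked on this step, the rule by the count of molecules keeps -24.8 kcal/mol; computed: -25.3 kcal/mol; 0.5 kcal/mol apart, inside the count's margin of 1.8 kcal/mol. The class's rule on this step: -24.8 kcal/mol less 0.5 kcal/mol gives -25.3 kcal/mol, which is the computed value to the tenth; on this step the class's rule is the closer of the two.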